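Question: how does the triene `C=C/C=C(\C=C)c1ccc(O)cc1` close to the cyclohexadiene `Oc1ccc(C2=CCCC=C2)cc1`, where on the path does the transition state lie, and how high is the barrier?

Start from the structures as drawn, with labels: `Oc1ccc(/[C:9](=[CH:5]/[CH:1]=[CH2:4])[CH:8]=[CH2:6])cc1>>Oc1ccc([C:9]2=[CH:8][CH2:6][CH2:4][CH:1]=[CH:5]2)cc1`. The open chain runs C4, C1, C5, C9, C8, C6. Both ends, C4 and C6, are methylene carbons that carry only hydrogen. The internal carbon C9 carries the para-hydroxyphenyl group, and the hydroxyl group sits at the opposite end of that benzene ring from C9. In the product the chain has become a six-membered ring that still bears the aryl group on C9.

One bond forms and none breaks. C4-C6 is the new bond. C4-C1 drops to a single bond, and so do C5-C9 and C8-C6. C1-C5 rises to a double bond, and so does C9-C8.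

What would one expect from the structures alone? The forecaster reasoned that one new bond and a redistribution of the double bonds around a cycle should be a single motion with no intermediate, so that the path should run in one stage. The forecaster argued that the chain ends would pay with lost overlap in the double bonds ahead of any return from the new bond, and that this cost should make up the barrier. The forecaster judged that the aryl group stays conjugated on both sides of the step, so that it should neither help nor hurt the transition state. The hydroxyl group was thought to be too remote to matter. The forecaster reasoned that the forming distance at the top should be midway between contact and a full bond, so the transition state was expected to be central.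

Now the computed path, from the reactant end to the product end. Two conventions apply throughout: what follows is electronic energy at B3LYP-D3(BJ)/def2-SVP in the gas phase wherever nothing else is named, with each barrier counted from the minimum at the reactant end of the path, and charges are IAO charges and bond orders are Wiberg bond orders in the IAO basis.

The quantity to watch is the separation of the two methylene ends. At the top of the profile, at 49% of the stretch of the path in which the bonds change the electronic energy at B3LYP-D3(BJ)/def2-SVP in the gas phase is 19.6 kcal/mol above the minimum at the reactant end of the path, with C4-C6 at 2.26 Å (bond order 0.42). As to its location, the transition state comes at 49% of the stretch of the path in which the bonds change. The blind forecast that the transition state would be central holds: judged by how far the bond changes have come, the transition state is central.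

The climb to this point comes out as a barrier of 19.6 kcal/mol in electronic energy above the minimum at the reactant end of the path at B3LYP-D3(BJ)/def2-SVP in the gas phase. Single-point energies on the same geometries yield a barrier of 23.6 kcal/mol in electronic energy above the minimum at the reactant end of the path at ωB97M-V/def2-TZVP//B3LYP-D3(BJ)/def2-SVP in the gas phase. Concerning the height, the blind forecast of 27.0 kcal/mol for the barrier in electronic energy above the minimum at the reactant end of the path at B3LYP-D3(BJ)/def2-SVP in the gas phase came out 7.4 kcal/mol too high.

Beyond the top, keep looking at the same pair of carbon atoms, now close to the ring of the product. Near the product end, at 96% of the stretch of the path in which the bonds change the electronic energy at B3LYP-D3(BJ)/def2-SVP in the gas phase is 9.1 kcal/mol below the minimum at the reactant end of the path, with C4-C6 at 1.73 Å (bond order 0.95). For the shape of the whole profile, the blind forecast that the path would run in one stage holds: the path has a single stage.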